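Let us work through one case together. The forecaster could see the structures, the bonds that change, the level, the medium and what was asked; it could see no number of the calculation. Here is the step: `CO[c:6]1o[cH:8][cH:3][cH:9]1.C1CC([CH:7]=[O:2])C1>>CO[C@@:6]12O[C@@H:8]([CH:3]=[CH:9]1)[C@H:7](C1CCC1)[O:2]2`. The step drawn here, read from left to right, is a hetero-Diels-Alder reaction of a diene with a heterodienophile. Partner A is `CO[c:6]1[cH:9][cH:3][cH:8]o1`, which bears C3, C6, C8 and C9, and partner B is `[O:2]=[CH:7]C1CCC1`, which bears O2 and C7.

What can you read off the drawing? C6 carries the methoxy group and is bonded to the ring oxygen. C8 is bonded to that same oxygen, and C3 and C9 complete the five-membered ring. C7 is the aldehyde carbon, double-bonded to O2, and it bears the cyclobutyl group. Two bonds form: C8-C7 and C6-O2. In the same step, C7-O2 drops to a single bond, C8-C3 and C9-C6 drop to single bonds, and C3-C9 rises to a double bond.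

What would someone make of this with no computer at hand? The forecaster reasoned that the methoxy group would donate into the furan ring and make C8 the nucleophilic end. The forecaster expected bonding to begin between C8 and the carbonyl carbon C7. It reasoned that C6-O2 would lag, with two oxygens already on C6 and O2 as the poorer electrophile. The forecaster pictured C8-C7 as fairly advanced at the transition state and C6-O2 as long and barely engaged. For the climb, the forecaster reasoned that furan would be a reluctant diene and that a simple aldehyde would be a weak dienophile. The forecaster expected help from the methoxy group, but nothing dramatic. The forecaster guessed a number for the climb on that reasoning. The forecaster judged that the product would not be very strongly bound. The forecaster concluded that the transition state would be central overall, with one bond well formed and the other hardly begun.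

Now to the calculation. The transition state on this path is exo, and its reacting atoms form a ring of six atoms. How far apart are the atoms of the new bonds? Take the carbon pair: the optimised structure has a C8-C7 distance of 1.83 Å at the transition state. The forecast of 2.05 Å for C8-C7 came out 0.22 Å too long. For the carbon-oxygen pair, the same structure shows a C6-O2 distance of 2.13 Å. The forecast of 2.60 Å for C6-O2 came out 0.47 Å too long. For scale, take a C8-C7 distance of 1.57 Å at the product end of the path and a C6-O2 distance of 1.46 Å.

The bond orders are of Wiberg's kind, in the IAO basis and the charges are IAO charges, at B3LYP-D3(BJ)/def2-SVP. With that settled, how far have the bonds come? Look at C8-C7 with a bond order of 0.61 at the transition state, beside C6-O2 with a bond order of 0.25. In the furan ring you see C3-C9 with a bond order of 1.63, C8-C3 with a bond order of 1.18 and C9-C6 with a bond order of 1.19. The carbonyl shows C7-O2 with a bond order of 1.34. C8-C7 has made 65% of its change in bond order, and C6-O2 has made 29% of its change in bond order. The two forming bonds have made 47% of their change in bond order on average. The blind forecast that the transition state would be central holds: this is a central transition state. The path runs in one stage. Along the path C8-C7 changes before C6-O2.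

What about charge passing between the partners? Partner A has given up 0.35 e of charge at the transition state, and partner B has taken up 0.35 e of charge at the transition state. And which frontier pairing lies closer? The gap from the HOMO of partner A to the LUMO of partner B at B3LYP-D3(BJ)/def2-SVP, 4.7 eV, is smaller than the gap from the HOMO of partner B to the LUMO of partner A at B3LYP-D3(BJ)/def2-SVP, 7.6 eV.

Energies come at the end of our walk, and they need a convention: unless the sentence names something else, read every energy as electronic energy at ωB97M-V/def2-TZVP on geometries from B3LYP-D3(BJ)/def2-SVP in the gas phase and every barrier as measured from the separated molecules. Begin with how the climb divides: the 26.6 kcal/mol of electronic energy to distort partner A, the 20.0 kcal/mol of electronic energy to distort partner B and the electronic interaction energy of -33.6 kcal/mol between them add up to the barrier of 13.0 kcal/mol in electronic energy above the separated molecules at B3LYP-D3(BJ)/def2-SVP in the gas phase. The overall balance of the step is a -6.7 kcal/mol reaction energy at ωB97M-V/def2-TZVP//B3LYP-D3(BJ)/def2-SVP in the gas phase, in electronic energy, between the separate, relaxed molecules of the two sides. Now the height itself, level by level. The barrier in electronic energy above the separated molecules in the gas phase, always with the saddle point and the minima on both sides as optimised at B3LYP-D3(BJ)/def2-SVP, comes to 13.0 kcal/mol at B3LYP-D3(BJ)/def2-SVP, 17.2 kcal/mol at B3LYP-D3(BJ)/def2-TZVP, 13.1 kcal/mol at M06-2X/6-31G(d), 12.9 kcal/mol at PBE0-D3(BJ)/def2-TZVP and 15.2 kcal/mol at ωB97M-V/def2-TZVP. The blind forecast of 27.0 kcal/mol for the barrier in electronic energy above the separated molecules at ωB97M-V/def2-TZVP//B3LYP-D3(BJ)/def2-SVP in the gas phase came out 11.8 kcal/mol too high.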